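`COC(=O)[C:9]1=[C:1](c2ccccc2F)[N:5](C)[C:7](=[O:10])[C:2]1=[O:4]>>COC(=O)[C:9](/[C:1](c1ccccc1F)=[N:5]/C)=[C:2]=[O:4].[C-:7]#[O+:10]`

`COC(=O)[C:9]1=[C:1](c2cc(F)cc(F)c2)[N:5](C)[C:7](=[O:10])[C:2]1=[O:4]>>COC(=O)[C:9](/[C:1](c1cc(F)cc(F)c1)=[N:5]/C)=[C:2]=[O:4].[C-:7]#[O+:10]`

Each of the two reactions drawn here, read from left to right, is a loss of carbon monoxide from a pyrrole-2,3-dione to an imidoylketene.

The single change between the two structures is the aryl group on C1: the 2-fluorophenyl member carries a phenyl ring with one fluorine on the ring carbon adjacent to the point of attachment, and the 3,5-difluorophenyl member carries a phenyl ring with two fluorines, each separated from the point of attachment by one ring carbon. The rest of the two drawings is identical. Each reactant contains a five-membered ring of one nitrogen and four carbons. Around this ring run C9, C1, N5, C7 and C2, with a double bond between C9 and C1. N5 bears a methyl group and C9 a methyl ester group; C7 is an amide carbonyl carbon with its oxygen O10, and C2 a ketone carbon with its oxygen O4. In both members two bonds break, N5-C7 and C7-C2, and no new bond joins atoms that were apart. N5-C1 rises to a double bond, C9-C1 drops to a single bond, C2-C9 rises to a double bond, and C7-O10 rises to a triple bond. C1 keeps its three neighbours and is bonded to N5, one end of a breaking bond: the changed group sits next to an atom that loses a bond. The fluorines stand on the aryl ring, where no bond changes as drawn. Each member gives two products: carbon monoxide, made up of C7 and O10, and an open-chain imidoylketene, in which C9 carries the ketene unit of C2 and O4, and C1 and N5 make up the imine unit.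

Either member's barrier starts from the reactant at its lowest located minimum; both media use one set of geometries, optimised in the gas phase; electronic energy and the level B3LYP-D3(BJ)/def2-SVP apply to every barrier here; at 1.0 kcal/mol or less a gap counts as too close to call.

The barriers in the gas phase are 45.4 kcal/mol for the 2-fluorophenyl member and 44.7 kcal/mol for the 3,5-difluorophenyl member, a gap of 0.7 kcal/mol: too close to call.

For the 2-fluorophenyl member the barrier in a conductor-like polarizable continuum model of acetonitrile is 51.5 kcal/mol, for the 3,5-difluorophenyl member it is 50.4 kcal/mol; the gap is 1.1 kcal/mol, and the lower barrier is the 3,5-difluorophenyl member's.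

From the gas phase to the conductor-like model of acetonitrile the 2-fluorophenyl member's barrier moves by +6.1 kcal/mol and the 3,5-difluorophenyl member's by +5.7 kcal/mol; the 3,5-difluorophenyl member's barrier less the 2-fluorophenyl member's makes a gap of -0.7 kcal/mol before the change and of -1.1 kcal/mol after, a move of 0.4 kcal/mol.

For the 252 pairs counted in this class, which 158 reactions make up, the median size of a barrier's move is 5.2 kcal/mol, that of a gap's move 0.6 kcal/mol; 1.4 kcal/mol or less is the move of eight gaps in ten; taken over the 186 pairs whose gap is called in the gas phase: the same order in the conductor-like model of acetonitrile in 172, the other order in none, too close to call in 14; this pair is among those counted.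

Should a further pair of this class come up, the gap in the gas phase stands for the gap in the conductor-like model of acetonitrile, give or take 1.4 kcal/mol in eight cases of ten; a single barrier is another matter: its median move, 5.2 kcal/mol, is at least twice the gap's, 0.6 kcal/mol; these numbers are on the change of medium alone, not on how true the continuum model is.

Worked on this pair: a move of 0.4 kcal/mol, within the allowance of 1.4 kcal/mol; in the gas phase the two are too close to call; in the conductor-like model of acetonitrile the 3,5-difluorophenyl member has the lower barrier.

How often such an estimate holds was counted on some computed cases of the class; for further cases it may hold less often.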